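The groups on the reacting atoms can be read straight from `Clc1ccc([CH:3]=[N+:8]=[N-:5])cc1.COC(=O)[C:4]#[C:7]C(F)(F)F>>COC(=O)[C:4]1=[C:7](C(F)(F)F)[N:5]=[N:8][C@@H:3]1c1ccc(Cl)cc1`: the diazo carbon C3 carries one hydrogen and a phenyl ring with chlorine para to C3, while the alkyne carbons C4 and C7 carry a methyl ester group and a trifluoromethyl group, respectively. The step drawn here, read from left to right, is a 1,3-dipolar cycloaddition of a diazo compound to an alkyne. In `[N-:5]=[N+:8]=[CH:3]c1ccc(Cl)cc1` the diazo unit runs from C3 through N8 to N5. As drawn, the central atom N8 has a formal positive charge, the terminal atom N5 has a formal negative charge, and double bonds link C3 to N8 and N8 to N5. N5 bears no other substituent. In `COC(=O)[C:4]#[C:7]C(F)(F)F` a triple bond joins C4 and C7, and neither of these carbons bears hydrogen. The atoms that take up new bonds are C3 and N5 at the two ends of the diazo unit, and C4 and C7 of the alkyne; N8 gains no new partner. Two bonds form: C3-C4 joins the diazo carbon to the alkyne carbon with the ester group, and N5-C7 joins the terminal nitrogen to the alkyne carbon with the trifluoromethyl group. No bond breaks. C3-N8 drops to a single bond, and the triple bond C4-C7 becomes a double bond. N5-N8 is drawn as a double bond on both sides of the arrow. At the saddle point the reacting atoms form a ring of five atoms. The product `COC(=O)[C:4]1=[C:7](C(F)(F)F)[N:5]=[N:8][C@@H:3]1c1ccc(Cl)cc1` contains a new ring of five atoms and has no formal charges, and C3 now bears hydrogen, the chlorophenyl ring, N8 and C4, with one configuration drawn. Gas phase, electronic energies, barriers from the separated molecules; the geometries come from B3LYP-D3(BJ)/def2-SVP. At B3LYP-D3(BJ)/def2-SVP this step's barrier is 2.1 kcal/mol, at B3LYP-D3(BJ)/def2-TZVP 5.0 kcal/mol: a move by +2.9 kcal/mol. Of its class 226 steps are computed alike: for them that move has a median of +2.8 kcal/mol, and eight of ten lie between +1.8 kcal/mol and +4.6 kcal/mol: this step lies inside that span. The barrier at B3LYP-D3(BJ)/def2-SVP with the class's median added came within 1.8 kcal/mol of the barrier at B3LYP-D3(BJ)/def2-TZVP in eight of ten or more of these steps: allow for as much on a next step of the class. Held against this step: the sum, 4.9 kcal/mol, lies 0.1 kcal/mol from the barrier at B3LYP-D3(BJ)/def2-TZVP, 5.0 kcal/mol: inside the allowance.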